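Student: In `[C-:8]#[O+:1].[H]/N=[C:7](\N=C)[O:4]C>>[H]/N=[C:7](\N=C)[C:8](=[O:1])[O:4]C`, where carbon monoxide slips into the bond between the methoxy oxygen and the imidate carbon, is it the carbon atom of carbon monoxide whose charge changes most on the way to the transition state?

Tutor: As drawn, a molecule of carbon monoxide meets a methyl imidate that bears a methylene-imine group on its central carbon, and the product is a methyl ester. C8-C7 forms, C8-O4 forms, and C7-O4 breaks. To fix the names, partner A is `[C-:8]#[O+:1]`, which bears O1 and C8, and partner B is `[H]/N=[C:7](\N=C)[O:4]C`, which bears O4 and C7. In the calculation, at the reactant end of the path the two partners lie side by side in one complex.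

In e, and in the order reactant end of the path, transition state, product end, the labelled atoms bear these IAO charges, at B3LYP-D3(BJ)/def2-SVP: O1 -0.18, -0.22, -0.43; C8 0.17, 0.35, 0.50; C7 0.41, 0.37, 0.20; O4 -0.34, -0.40, -0.30.

C8 is the carbon atom of carbon monoxide, bonded only to O1 at the start and drawn as the ester carbonyl carbon in the product, and on the way to the transition state C8 has become more positive by 0.18 e: the largest such shift among the labelled atoms. C8 and O1 are the two atoms of the carbon monoxide molecule, and partner A as a whole bears a net charge of +0.13 e at the transition state: it has given up that much negative charge to the other partner.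

Once more in the order reactant end of the path, transition state, product end, the bonds that change have these Wiberg orders (IAO basis, at B3LYP-D3(BJ)/def2-SVP): C8-C7 0.00, 0.67, 0.90; C8-O4 0.01, 0.46, 1.13; C7-O4 1.05, 0.47, 0.03; C8-O1 2.52, 2.20, 1.77.

C8-C7 joins the incoming carbon to the central carbon of the imidate, C8-O4 joins it to the methoxy oxygen, and at the transition state C8-C7, which forms, has gone through 75% of its change in bond order, the most among the bonds that form or break, and C8-O4, which forms, through 40%, the least. The transition state has a single imaginary frequency of 661i cm-1; of the stretching of the three forming and breaking bonds in that mode C7-O4 and C8-O4 make up the largest shares, 37% and 34%. Reactant end of the path, transition state, product end: in that order, the sum of the Wiberg orders of the changing bonds that end at one atom: C8 (C8-C7, C8-O4 and C8-O1): 2.53, 3.33, 3.80, the transition state's neither the lowest nor the highest of the three by as much as 0.10.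

For the insertion at C8 the calculation gives a 67.2 kcal/mol barrier in electronic energy above the separated molecules at ωB97M-V/def2-TZVP//B3LYP-D3(BJ)/def2-SVP in the gas phase.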